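On seeing `[H]/N=C(/[C:2](N)=[O:7])[CH:8]([NH2:4])[C:6]#N` beside `[H]/[N:4]=[CH:8]/C(=N\[H])[C:2](N)([OH:7])[C:6]#N`, the forecaster thought of a cyano group that shifts from one carbon to another while a proton crosses from nitrogen to oxygen. The drawn structures say this much. C8 carries the cyano carbon C6 and the amino nitrogen N4, and C2 is the carbonyl carbon with O7 on it. C8-C6 breaks and C2-C6 forms. N4-H4 breaks and O7-H4 forms. The reacting atoms make a ring of six atoms at the transition state.

What would one have to know to name a barrier from that? The forecaster reasoned that the cyano group would migrate as a bridging unit with partial negative charge. It reasoned that the nitrogen lone pair would push and that the carbonyl carbon would pull. The forecaster argued that the proton would have to cross the ring while the carbon skeleton rearranges. It thought that no solvent would steady the charge on the bridging group, so it expected a costly step. On geometry, the forecaster pictured the migrating carbon midway between its two partners, and it expected the bond to C8 to be stretched but still short of broken. The proton was expected to have left N4 by only a part of its way to O7. The forecaster assumed that bond making and bond breaking would balance and that the two ends of the path would lie close in energy, so it expected a transition state in the middle of the path.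

How long is the bond that lets the cyano group go? The calculation starts with C8-C6 measuring 1.49 Å at the reactant end of the path and arrives at C8-C6 measuring 2.54 Å at the transition state. On this length, the forecast of 2.05 Å for C8-C6 came out 0.49 Å too short.

Where does the proton stand? The calculation gives N4-H4 measuring 1.02 Å at the reactant end of the path, and then N4-H4 measuring 1.49 Å at the transition state beside O7-H4 measuring 1.07 Å. On the N4-H4 distance, the forecast of 1.30 Å for N4-H4 came out 0.19 Å too short.

Has the cyano carbon found its new partner at that point? The saddle point has C2-C6 measuring 2.62 Å. Lengths alone do not say how much bonding remains, and a second measure is needed: by bond order is meant the Wiberg bond order in the IAO basis, by charge the IAO charge, at B3LYP-D3(BJ)/def2-SVP. In these terms C8-C6 has covered 92% of the way to its product bond order at the transition state, whereas C2-C6 has covered 8% of the way to its product bond order. For the proton, N4-H4 and O7-H4 are about equally far along at the transition state. Over the whole set, the four forming and breaking bonds have made 62% of their change in bond order on average at the transition state.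

Does C6 carry charge while it sits between the two carbons? The calculation gives C6 with a charge of 0.09 e at the reactant end of the path and C6 with a charge of -0.31 e at the transition state.

How far apart are the two ends of the path in energy? A convention comes before any answer: what follows is electronic energy at ωB97M-V/def2-TZVP on geometries from B3LYP-D3(BJ)/def2-SVP in the gas phase wherever nothing else is named, with each barrier counted from the minimum at the reactant end of the path. The calculation gives a 29.0 kcal/mol reaction energy in electronic energy between the minima at the two ends of the path at ωB97M-V/def2-TZVP//B3LYP-D3(BJ)/def2-SVP in the gas phase. At this level, the two ends lie further apart in energy than the forecaster assumed. On the place of the saddle point along the path, the blind forecast that the transition state would be central does not hold: this is a late transition state.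

What remains is the height of the climb. The calculation gives a barrier in electronic energy above the minimum at the reactant end of the path at ωB97M-V/def2-TZVP//B3LYP-D3(BJ)/def2-SVP in the gas phase that comes to 54.8 kcal/mol. On that height, the blind forecast of 43.0 kcal/mol for the barrier in electronic energy above the minimum at the reactant end of the path at ωB97M-V/def2-TZVP//B3LYP-D3(BJ)/def2-SVP in the gas phase came out 11.8 kcal/mol too low.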